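Begin with me at the reactant end of the path, where every bond is still as drawn on the left. The step as drawn is `COC(=O)[CH:8]=[N+:3]=[N-:5].[CH2:2]=[S:4]>>COC(=O)[C@@H:8]1[N:3]=[N:5][CH2:2][S:4]1`.

Take the left side. In `COC(=O)[CH:8]=[N+:3]=[N-:5]` you have an ester group on C8, and C8 carries one hydrogen. C8 is double-bonded to N3, N3 bears a formal positive charge, and N5 at the end of the chain bears a formal negative charge. In `[CH2:2]=[S:4]` you have a methylene end, C2, double-bonded to S4.

Now compare the right side, `COC(=O)[C@@H:8]1[N:3]=[N:5][CH2:2][S:4]1`. C8-S4 forms and N5-C2 forms: two new bonds. C8-N3 drops to a single bond, and S4-C2 drops to a single bond. Walk round the drawn molecule from C8 through N3, N5, C2 and S4 and back to C8, and you have counted a ring of five atoms.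

The step drawn here, read from left to right, is a 1,3-dipolar cycloaddition of a diazo compound to a thiocarbonyl group.

Two conventions now, for the numbers to come. Barriers are counted from the complex of the two partners; unless something else is named they are given in electronic energy, in the gas phase, at B3LYP-D3(BJ)/def2-SVP. The bond orders are of Wiberg's kind, in the IAO basis.

Now put your eye on two pairs of atoms, C8 with S4 and N5 with C2. 27% into the stretch of the path in which the bonds change, the electronic energy at B3LYP-D3(BJ)/def2-SVP in the gas phase stands at 4.6 kcal/mol above the complex of the two partners; C8-S4 is 2.73 Å long (bond order 0.11), N5-C2 is 2.54 Å long (0.11).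

Where does the transition state for closing C8-S4 and N5-C2 lie? The transition state lies at 53% of the stretch of the path in which the bonds change. At that transition state the reacting atoms form a ring of five atoms: C8, N3, N5, C2 and S4. The shape is s-cis: the non-reacting carbonyl group on C8 has its oxygen on the same side of its bond to C8 as the double bond C8-N3. Now read the two forming bonds, C8-S4 and N5-C2, at that point. 53% into the stretch of the path in which the bonds change, the electronic energy at B3LYP-D3(BJ)/def2-SVP in the gas phase stands at 8.7 kcal/mol above the complex of the two partners; C8-S4 is 2.45 Å long (bond order 0.33), N5-C2 is 2.17 Å long (0.36).

The climb to the transition state comes out as a barrier of 8.7 kcal/mol in electronic energy above the complex of the two partners at B3LYP-D3(BJ)/def2-SVP in the gas phase. Beside it stands a barrier of 9.8 kcal/mol in electronic energy above the complex of the two partners at ωB97M-V/def2-TZVP//B3LYP-D3(BJ)/def2-SVP in the gas phase.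

How far have the two forming bonds come at the transition state? The two forming bonds have made 35% of their change in bond order at the transition state, on average: by that measure (under 40% early, over 60% late) it is early; where it lies on the way, in per cent of the stretch, is another measure.

And do C8-S4 and N5-C2 change one after the other, or together? Along the path N5-C2 and C8-S4 change together. Along the path the bonds change in one stage. Take the two bonds by name: C8-S4 reaches half of its change at 63% of the stretch of the path in which the bonds change, and N5-C2 reaches half of its change at 62% of that stretch.

Finally, the point at 53% of the stretch of the path in which the bonds change is not the path's end: its energy stands 29.3 kcal/mol above the minimum at the product end of the path. The step comes out with a reaction energy of -20.6 kcal/mol in electronic energy between the minima at the two ends of the path at B3LYP-D3(BJ)/def2-SVP in the gas phase. On the same geometries the more reliable ωB97M-V/def2-TZVP gives this step a reaction energy of -28.1 kcal/mol.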